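How high is the barrier of this step in two kinds of calculation, and what do I allow for on a next step like it?

Start from the drawing, where each ketene carries an ethyl and a methyl group on its end carbon: `CC[C:5](C)=[C:9]=O.CCC(C)=[C:7]=[O:6]>>CC/C(C)=[C:7]1/[C@:5](C)(CC)[C:9](=O)[O:6]1`.

The step drawn here, read from left to right, is a [2+2] cycloaddition of two ketenes to a 4-alkylidene beta-lactone (the diketene type).

Both molecules are the same ketene, and the labels tell their roles apart. In the molecule on the left, C5 is the end carbon: it bears the ethyl and the methyl group and is double-bonded to C9, the central carbon, whose oxygen carries no label. In the molecule on the right, the labelled atoms are C7, the central carbon, and O6, its oxygen, double-bonded to each other. The end carbon of that molecule, with its own ethyl and methyl group, carries no label.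

Two bonds form. C5-C7 joins the end carbon of one molecule to the central carbon of the other, and C9-O6 joins the central carbon of the one to the oxygen of the other. C5-C9 drops to a single bond, and C7-O6 drops to a single bond. No bond breaks as drawn.

The product holds a new four-membered ring made of C5, C7, O6 and C9. C5 now bears four different carbon groups, the methyl, the ethyl, C7 and C9, and is drawn as a stereocentre with one configuration. C9 is a carbonyl carbon bound to the ring oxygen O6. C7 bears a double bond outside the ring, to the unlabelled carbon with its ethyl and methyl group.

Electronic energies in the gas phase, barriers from the separated molecules; both levels on geometries from B3LYP-D3(BJ)/def2-SVP.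

At M06-2X/def2-TZVP this step's barrier is 24.7 kcal/mol, at ωB97M-V/def2-TZVP 23.4 kcal/mol: a move by -1.3 kcal/mol.

The 266 steps of its class computed alike show -0.9 kcal/mol in the median for that change, eight of ten between -1.8 kcal/mol and -0.3 kcal/mol: this step lies inside that span.

For a next step of this class computed alike: add the class's median to the barrier at M06-2X/def2-TZVP and allow for 0.9 kcal/mol: so near the sum came to the barrier at ωB97M-V/def2-TZVP in eight of ten or more of these steps.

Tried on this step: 23.8 kcal/mol expected, 23.4 kcal/mol found at ωB97M-V/def2-TZVP: off by 0.4 kcal/mol, inside the allowance.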